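Student: Looking only at the two drawn molecules, how high would you put the barrier of this ring closure, and what does the transition state look like?

Tutor: Let me begin where a forecaster began who had only the structures. The forecaster thought at once of three atoms of one molecule adding across the carbon-carbon double bond of the other. The forecaster reasoned that the carbon end of the three-atom unit would be its nucleophilic end, even with an ester group and a cyano group on it. It reasoned that the nitro group should polarise the alkene, so that the methylene end would be the electrophilic site. From this the forecaster concluded that the carbon-carbon bond should be fairly advanced at the saddle point, while the nitrogen-carbon bond would still be long. The forecaster argued that both molecules pull electron density the same way, so that the pairing should be mismatched and the barrier moderately high. With one bond along and the other hardly started, the forecaster pictured a transition state that would sit midway along the path.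

Now the names, and then the calculation. To fix who is who, partner A is `COC(=O)[C:3](C#N)=[N+:2]=[N-:8]`, which bears N2, C3 and N8, and partner B is `[CH2:9]=[CH:1][N+](=O)[O-]`, which bears C1 and C9. As drawn, C3 carries the ester group and the cyano group, and C1 carries the nitro group. C3-C9 forms and N8-C1 forms, so a ring closes. The reacting atoms make a ring of five atoms at the saddle point, with the ester carbonyl group s-trans to the reacting C3-N2 double bond.

Take the geometry bond by bond. The optimised saddle point has C3-C9 at 2.10 Å at the transition state. On that carbon-carbon distance, the forecast of 2.15 Å for C3-C9 is 0.05 Å longer than the calculated value and counts as a hit. The other closing contact appears with N8-C1 at 2.25 Å. The forecast of 2.70 Å for N8-C1 is 0.45 Å longer than the calculated value. For scale, the finished ring shows C3-C9 at 1.54 Å at the product end of the path and N8-C1 at 1.49 Å.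

How far have the bonds come? A word on definitions: charges are IAO charges and bond orders are Wiberg bond orders in the IAO basis, at B3LYP-D3(BJ)/def2-SVP. By that measure, C3-C9 has made 44% of its change in bond order at the transition state, and N8-C1 has made 32% of its change in bond order. Put as one figure, on average the two forming bonds stand at 38% of their change in bond order. The calculation also reports a synchronicity of 0.84 at the transition state, and along the path the bonds change in one stage. As to where the saddle point lies on the path, the blind forecast that the transition state would be central does not hold: this is an early transition state.

Then the energies. The convention is this: energies are given in free energy (harmonic, 1 M) at ωB97M-V/def2-TZVP//B3LYP-D3(BJ)/def2-SVP in the gas phase, unless something else is named, and a barrier is counted from the complex of the two partners. It helps to see what each molecule pays to reach its shape at the saddle point. Here the 25.9 kcal/mol of electronic energy to distort partner A, the 9.2 kcal/mol of electronic energy to distort partner B and the electronic interaction energy of -23.3 kcal/mol between them add up to the barrier of 11.8 kcal/mol in electronic energy above the separated molecules at B3LYP-D3(BJ)/def2-SVP in the gas phase. Across the whole step the calculation finds a reaction energy of -12.6 kcal/mol in free energy (harmonic, 1 M) between the minima at the two ends of the path at ωB97M-V/def2-TZVP//B3LYP-D3(BJ)/def2-SVP in the gas phase. What you asked for, the climb itself, comes out as a 27.1 kcal/mol barrier in free energy (harmonic, 1 M) above the complex of the two partners at ωB97M-V/def2-TZVP//B3LYP-D3(BJ)/def2-SVP in the gas phase. Set against this value, the blind forecast of 22.0 kcal/mol for the barrier in free energy (harmonic, 1 M) above the complex of the two partners at ωB97M-V/def2-TZVP//B3LYP-D3(BJ)/def2-SVP in the gas phase lies 5.1 kcal/mol under the calculated value.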